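`COC(=O)[C:4](S(C)(=O)=O)=[N+:2]=[N-:6].N#CC[C:1]#[CH:5]>>COC(=O)[C@@:4]1(S(C)(=O)=O)[N:2]=[N:6][C:1](CC#N)=[CH:5]1`

`CC[C:4](C(=O)OC)=[N+:2]=[N-:6].N#CC[C:1]#[CH:5]>>CC[C@:4]1(C(=O)OC)[N:2]=[N:6][C:1](CC#N)=[CH:5]1`

One class holds both reactions shown: taken from left to right as drawn, either one is a 1,3-dipolar cycloaddition of a diazo compound to an alkyne.

The same alkyne goes into both reactions, the methylsulfonyl member and the ethyl member, and both diazo compounds carry the same methyl ester on C4. The alkyne is terminal: C5 bears a hydrogen and C1 bears a cyanomethyl group. On the left-hand side of each reaction stand two molecules, the diazo compound and this alkyne. In the diazo compound, C4 is doubly bonded to N2, N2 carries a positive formal charge and the end nitrogen N6 a negative one. On the right-hand side of each reaction stands one molecule, with a ring of five atoms running C4, N2, N6, C1, C5 and back to C4. Two bonds are new there: C4-C5 and N6-C1. No bond breaks. C4-N2 drops to a single bond, and C5-C1, a triple bond on the left, is a double bond on the right. The formal charges on N2 and N6 are gone. The one group that is changed is the other substituent on C4: a methylsulfonyl group, joined through sulfur, in the methylsulfonyl member, and an ethyl group, joined through its methylene carbon, in the ethyl member. On the left-hand side this group sits on the diazo carbon C4. On the right-hand side it sits on C4 as a ring carbon, bonded to N2 and C5. On both sides, then, it stands directly on an atom whose bonds change.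

What is compared throughout is the reaction energy at B3LYP-D3(BJ)/def2-SVP in the gas phase; one definition serves both members: right-hand side less left-hand side, taken between the separate, relaxed molecules of the two sides; lower means more negative or less positive, and a lower member is named only where the two differ by more than 1.0 kcal/mol; the structures of reactants and products were optimised once, at B3LYP-D3(BJ)/def2-SVP, and their harmonic frequencies come from that level too; free energy is meant at 298.15 K, with each molecule as an ideal gas at 1 atm; two molecules end as one in both reactions: translation and rotation are given up for vibration, a loss of entropy that the free energy counts and the electronic energy does not.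

Taken in electronic energy, the reaction energy is -53.6 kcal/mol in the methylsulfonyl member's case and -49.1 kcal/mol in the ethyl member's; the difference comes to 4.5 kcal/mol, and the lower value belongs to the methylsulfonyl member.

The methylsulfonyl member has a reaction energy of -36.3 kcal/mol in free energy, the ethyl member one of -31.7 kcal/mol: a difference of 4.6 kcal/mol, and the methylsulfonyl member lies lower.

Run the ethyl member's reaction forwards and the methylsulfonyl member's backwards, on paper: the energy of that exchange is the ethyl member's reaction energy less the methylsulfonyl member's.

As the kind of energy changes, the methylsulfonyl member's reaction energy shifts by +17.3 kcal/mol, the ethyl member's by +17.4 kcal/mol; that takes the difference from +4.5 kcal/mol to +4.6 kcal/mol: a change of 0.1 kcal/mol.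

For this class the count runs over 329 pairs, which draw on 315 reactions: the median shift of a reaction energy is 17.5 kcal/mol in size, the median change of a difference 0.5 kcal/mol; eight in ten differences change by 1.3 kcal/mol or less; for the 261 pairs that can be ranked in electronic energy, the ranking in free energy is the same in 231, reversed in none and too close to call in 30; this pair is part of that count.

Given a further pair from this class, estimate the difference in free energy by the one in electronic energy; eight times out of ten the two lie within 1.3 kcal/mol; the lower member stays the lower in 231 of 261 pairs that can be ranked; for a single reaction energy the median shift is 17.5 kcal/mol, two times the difference's 0.5 kcal/mol or more; the counts compare one setting with the other and give no verdict on the harmonic treatment.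

In this pair the difference changes by 0.1 kcal/mol, within the rule's 1.3 kcal/mol; in electronic energy as in free energy, the lower reaction energy belongs to the methylsulfonyl member.

How often such an estimate holds was counted on some computed cases of the class; for further cases it may hold less often.

On the same geometries the more reliable ωB97M-V/def2-TZVP gives electronic reaction energies of -50.5 kcal/mol for the methylsulfonyl member and -52.3 kcal/mol for the ethyl member. By those values the ethyl member has the lower reaction energy, the reverse of the order found above. In free energy, by the same corrections as above, they become -33.2 kcal/mol for the methylsulfonyl member and -34.9 kcal/mol for the ethyl member, so there the ethyl member has the lower reaction energy, the reverse of the order found above.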